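Take the four-membered ring on the left of `COC[C@@:5]1(C)[C:3](=O)[CH:9]=[C:2]1C>>COC/[C:5](C)=[C:2](\C)[CH:9]=[C:3]=O` and see what sits on it. C5 carries a methyl group and a methoxymethyl group and is bonded to the carbonyl carbon C3. C2 carries a methyl group and is double-bonded to C9, which holds one hydrogen. What has to change? C3-C5 breaks, C3-C9 rises to a double bond, C2-C5 rises to a double bond and C9-C2 drops to a single bond. As drawn, from left to right, this step is an electrocyclic ring opening of a cyclobutenone to a vinylketene.

How high should the climb be? The forecaster reasoned that the saddle point would release part of the energy stored in the ring while C3-C5 is only partly broken. It expected the carbonyl carbon to take up the ketene geometry easily. And the product? The forecaster argued that opening the ring would be opposed by trading a carbon-carbon single bond for a cumulated double bond. It judged that these two effects would largely cancel. The forecaster concluded that the vinylketene should lie above the closed ring, and that the extra alkyl substitution on the alkene should narrow the gap.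

Now turn to the calculation. Energies are given in electronic energy at ωB97M-V/def2-TZVP//B3LYP-D3(BJ)/def2-SVP in the gas phase, unless something else is named, and a barrier is counted from the reactant at its lowest located minimum. For this opening you are looking at a barrier in electronic energy above the reactant at its lowest located minimum at ωB97M-V/def2-TZVP//B3LYP-D3(BJ)/def2-SVP in the gas phase that comes to 32.7 kcal/mol. The blind forecast of 29.0 kcal/mol for the barrier in electronic energy above the reactant at its lowest located minimum at ωB97M-V/def2-TZVP//B3LYP-D3(BJ)/def2-SVP in the gas phase lies 3.7 kcal/mol under the calculated value.

Is that the only number you can quote for this saddle point? Go through the kinds of energy. Next in line stands a barrier in electronic energy with zero-point energy above the reactant at its lowest located minimum at ωB97M-V/def2-TZVP//B3LYP-D3(BJ)/def2-SVP in the gas phase that comes to 31.1 kcal/mol. The enthalpy of activation is the heat taken up at constant pressure in going from the reactant to the saddle point. Here you meet a barrier in enthalpy above the reactant at its lowest located minimum at ωB97M-V/def2-TZVP//B3LYP-D3(BJ)/def2-SVP in the gas phase that comes to 31.1 kcal/mol. The next kind brings a barrier in free energy (harmonic, 1 atm) above the reactant at its lowest located minimum at ωB97M-V/def2-TZVP//B3LYP-D3(BJ)/def2-SVP in the gas phase that comes to 31.2 kcal/mol. Treat the low modes differently and you read a barrier in free energy (low modes after Grimme, 1 atm) above the reactant at its lowest located minimum at ωB97M-V/def2-TZVP//B3LYP-D3(BJ)/def2-SVP in the gas phase that comes to 31.2 kcal/mol. Change the standard state and you have a barrier in free energy (harmonic, 1 M) above the reactant at its lowest located minimum at ωB97M-V/def2-TZVP//B3LYP-D3(BJ)/def2-SVP in the gas phase that comes to 31.2 kcal/mol. With both changes in place, the calculation has a barrier in free energy (low modes after Grimme, 1 M) above the reactant at its lowest located minimum at ωB97M-V/def2-TZVP//B3LYP-D3(BJ)/def2-SVP in the gas phase that comes to 31.2 kcal/mol.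

What happens if you keep the geometries and change the method? Keeping the structures of the saddle point and of the minima on both sides as B3LYP-D3(BJ)/def2-SVP gave them, the barrier in electronic energy above the reactant at its lowest located minimum in the gas phase is 29.0 kcal/mol at B3LYP-D3(BJ)/def2-SVP, 28.7 kcal/mol at B3LYP-D3(BJ)/6-31G(d), 32.0 kcal/mol at M06-2X/6-311+G(d,p) and 32.7 kcal/mol at ωB97M-V/def2-TZVP. Take the two new levels one at a time. Set against B3LYP-D3(BJ)/def2-SVP, B3LYP-D3(BJ)/6-31G(d)//B3LYP-D3(BJ)/def2-SVP moves the barrier, counted from the reactant at its lowest located minimum, by 0.2 kcal/mol, which counts as about the same, both in electronic energy in the gas phase. Set against B3LYP-D3(BJ)/def2-SVP, M06-2X/6-311+G(d,p)//B3LYP-D3(BJ)/def2-SVP raises the barrier, counted from the reactant at its lowest located minimum, by 3.0 kcal/mol, both in electronic energy in the gas phase.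

Where does the step lead? The path ends with a 5.1 kcal/mol reaction energy in electronic energy between the minima at the two ends of the path at ωB97M-V/def2-TZVP//B3LYP-D3(BJ)/def2-SVP in the gas phase. The geometry's own level has a 3.1 kcal/mol reaction energy in electronic energy between the minima at the two ends of the path at B3LYP-D3(BJ)/def2-SVP in the gas phase. The separated molecules show a 3.9 kcal/mol reaction energy in electronic energy between the separate, relaxed molecules of the two sides at ωB97M-V/def2-TZVP//B3LYP-D3(BJ)/def2-SVP in the gas phase. The blind forecast of 6.0 kcal/mol for the reaction energy in electronic energy between the separate, relaxed molecules of the two sides at ωB97M-V/def2-TZVP//B3LYP-D3(BJ)/def2-SVP in the gas phase lies 2.1 kcal/mol over the calculated value.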